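Which bonds have to be made and broken in `C[C:8]#[N+:2][S-:6].CC(=O)c1ccc([C:1]#[CH:5])cc1>>CC(=O)c1ccc(-[c:1]2[s:6][n:2][c:8](C)[cH:5]2)cc1`?

The bonds to be made are C8-C5 and S6-C1. The step drawn here, read from left to right, is a 1,3-dipolar cycloaddition of a nitrile sulfide to an alkyne.

Take the left side, beginning with the nitrile sulfide `C[C:8]#[N+:2][S-:6]`. It is a chain of three heavy reacting atoms: C8 is triple-bonded to N2, and N2 is singly bonded to S6. N2 carries a formal positive charge and S6 a formal negative charge, while C8 carries a methyl group. The partner is the alkyne `CC(=O)c1ccc([C:1]#[CH:5])cc1`, in which C1 and C5 share a triple bond. C5, the terminal carbon, carries a hydrogen. C1 carries a benzene ring, and an acetyl group stands on the position of that ring opposite C1.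

The right side is one neutral molecule, `CC(=O)c1ccc(-[c:1]2[s:6][n:2][c:8](C)[cH:5]2)cc1`. It holds a new five-membered ring of one sulfur, one nitrogen and three carbons, an isothiazole. Starting at C1, the ring runs through S6, N2, C8 and C5 and closes back on C1. The new bond C8-C5 joins the methyl-bearing carbon of the nitrile sulfide to the hydrogen-bearing carbon of the alkyne. The new bond S6-C1 joins the sulfur to the carbon that bears the benzene ring.

No atom pair comes apart in the drawing. C8-N2 and C5-C1 are triple bonds on the left and ring bonds on the right.

By reaction energy is meant the difference between the separate, relaxed molecules of the two sides; the energies are electronic, in the gas phase; only the level of the energy changes: the geometries are those of B3LYP-D3(BJ)/def2-SVP. This step's reaction energy reads -80.5 kcal/mol at B3LYP-D3(BJ)/def2-SVP and -85.2 kcal/mol at ωB97M-V/def2-TZVP; the shift is -4.7 kcal/mol. Within the class, over 396 counted steps, the shift has its median at -6.5 kcal/mol; -8.3 kcal/mol to -4.7 kcal/mol holds eight of ten; this step, one of those counted, lies at the upper end of that span. For a further step in this class, the estimate of the reaction energy at ωB97M-V/def2-TZVP is the value at B3LYP-D3(BJ)/def2-SVP less 6.5 kcal/mol, allowing 1.8 kcal/mol, that span's farthest reach from its median; it is the shift's spread that the margin measures: how near either level comes to the true value is another matter. On this step: -80.5 kcal/mol less 6.5 kcal/mol gives -87.0 kcal/mol; at ωB97M-V/def2-TZVP the calculation gives -85.2 kcal/mol, 1.8 kcal/mol away, inside the margin.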